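Note to self, worked case: `[n:5]1cc(cnc1)NC(=O)Nc1c(C(C)(C)C)ccc(c1)C#N.[CH3:2][Br:1]>>c1c(NC(=O)Nc2cnc[n+:5]([CH3:2])c2)c(C(C)(C)C)ccc1C#N.[Br-:1]`.

The forecaster pictured the lone pair of N5 attacking the methyl carbon C2 from the back with bromide leaving. It reasoned that two neutral molecules would become an ion pair. The forecaster argued that nothing around them would stabilise the growing charge separation. The forecaster judged N5 a weak nucleophile. It reasoned that the second ring nitrogen would pull electron density away and lower the lone pair energy. A pyridine nitrogen should do better than N5 on that count. The urea group was thought to be mildly withdrawing. It reasoned that the tert-butyl and cyano groups would act only through polarisation. The forecaster thought the large, polarisable substrate would help carry the developing charge. The forecaster reasoned that the hydrogens next to N5 would leave it open to attack. It reasoned that joining two molecules would add a free energy cost on top of the electronic barrier. The forecaster expected a late transition state. It pictured the carbon-bromine bond stretched well beyond its normal length. It expected the forming bond to N5 to be fairly advanced.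

The step is a displacement of halide from an alkyl halide by the ring nitrogen of a pyridine-type heteroarene.

The substrate carries a tert-butyl group and a cyano group on its benzene ring, then a urea linker, then a six-membered ring with two nitrogens. Two bonds change: N5-C2 forms and C2-Br1 breaks. In the product N5 carries a methyl group and a formal positive charge, next to a bromide anion.

The structures and energies were obtained with OrbMol v2, which is a neural network potential. The zero is the isolated molecules, with gas-phase free energy (low modes after Grimme, 1 atm and 298 K), if nothing else is said.

Now the height. The reactants face a barrier of 43.3 kcal/mol. The blind guess of 30.5 kcal/mol for the barrier lies 12.8 kcal/mol under the calculated value. The path began from a single initial conformer.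

Next, the geometry. The three reacting atoms stand with N5-C2-Br1 at 179° at the saddle. Wiberg bond orders and charges were computed with GFN2-xTB. Take the carbon-bromine bond and compare C2-Br1 at 1.94 Å at the reactant end with C2-Br1 at 2.51 Å in the transition structure. The guess of 2.47 Å for C2-Br1 is 0.04 Å shorter than the calculated value. The same structure has a C2-Br1 bond order of 0.49. The new bond carries an N5-C2 bond order of 0.44. Two lengths describe it: N5-C2 at 1.45 Å in the path's last minimum and N5-C2 at 1.87 Å at the saddle. The guess of 2.00 Å for N5-C2 is 0.13 Å longer than the calculated value. The potential approximates ωB97M-V/def2-TZVPD.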